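Groups at the reacting atoms first, as drawn in `C[C:3](=O)[CH:5](C)C.[H]/N=[CH:8]\N>>C[CH2:5]C.[H]/N=[C:8](\N)[C:3](C)=O`. A class here gathers steps in which the same bonds change; in this step a carbon-carbon bond forms, a carbon-hydrogen bond forms, a carbon-carbon bond breaks and a carbon-hydrogen bond breaks; its fellow members are steps that start from two molecules, from a public data set, recomputed here. The sorting looks at the changing bonds and at which of them share an atom, at nothing beyond in the molecules; the members hold up to 10 non-hydrogen atoms.

The ketone `C[C:3](=O)[CH:5](C)C` is methyl isopropyl ketone. C3 is its carbonyl carbon: it carries the oxygen and a methyl group, and its third neighbour is C5. C5 is the branching carbon of the isopropyl group, with two methyl groups and one hydrogen besides C3. The other molecule, `[H]/N=[CH:8]\N`, is formamidine. Its central carbon C8 bears H8, an amino group and an imine nitrogen with one hydrogen on it, and H8 is the one hydrogen on carbon in this molecule. Neither reactant has a ring or a formal charge as drawn. Two bonds break, C5-C3 in the ketone and C8-H8 in the amidine, and two form, C5-H8 and C3-C8, all in the same step. At the saddle point C3, C5, C8 and H8 make up a ring of four atoms. C5 now bears the former H8 where C3 stood, and the isopropyl fragment leaves as propane, `CCC`. C8 now bears C3 where H8 stood, with an acetyl group on the amidine carbon in `[H]/N=C(\N)C(C)=O`.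

Barriers from the separated molecules, in electronic energy, in the gas phase, on geometries optimised at B3LYP-D3(BJ)/def2-SVP. Between B3LYP/def2-SVP and B3LYP-D3(BJ)/def2-SVP this step's barrier moves by -6.6 kcal/mol: from 77.8 kcal/mol to 71.2 kcal/mol. The 86 steps of its class computed alike show -5.7 kcal/mol in the median for that change, eight of ten between -6.9 kcal/mol and -4.4 kcal/mol: this step lies inside that span. The barrier at B3LYP-D3(BJ)/def2-SVP of a next step computed alike is estimated by its barrier at B3LYP/def2-SVP with the class's median added, give or take 1.3 kcal/mol: of the steps counted, eight of ten or more bear that out. With nothing added this step's barriers at B3LYP/def2-SVP and at B3LYP-D3(BJ)/def2-SVP lie 6.6 kcal/mol apart; adding the median gives 72.1 kcal/mol and leaves 0.9 kcal/mol: within the allowance. This step is itself among the 86 steps counted.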